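The step `COC(=O)C[N:5]=[N+:3]=[N-:4].O=C[CH:7]=[CH2:9]>>COC(=O)C[N:5]1[N:3]=[N:4][CH2:9][C@H:7]1C=O` has to make two new bonds, N5-C7 and N4-C9, and in the drawing no bond breaks. N5-N3 drops to a single bond and C7-C9 drops to a single bond, while N3-N4 is drawn double on both sides. The step drawn here, read from left to right, is a 1,3-dipolar cycloaddition of an azide to an alkene. Partner A is `COC(=O)C[N:5]=[N+:3]=[N-:4]`, which bears N3, N4 and N5, and partner B is `[CH2:9]=[CH:7]C=O`, which bears C7 and C9.

On the nitrogen chain, N5 carries a methylene group, which in turn bears the ester group, and N3 and N4 carry no substituent. On the other partner, C7 bears the aldehyde group and C9 is a methylene end. The two new bonds join N5, N3, N4, C9 and C7 into a five-membered ring, with the aldehyde group on the ring carbon next to N5.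

How long are the two new bonds at the saddle point? The optimised structure has 2.15 Å for N5-C7 and 2.04 Å for N4-C9 at the transition state. Charges are IAO charges and bond orders are Wiberg bond orders in the IAO basis, at B3LYP-D3(BJ)/def2-SVP. How far has each new bond come? The structure carries an N5-C7 bond order of 0.32 at the transition state and an N4-C9 bond order of 0.43. In the same structure, the bonds already present show an N5-N3 bond order of 1.42, a C7-C9 bond order of 1.46 and an N3-N4 bond order of 2.08. Where, then, does the saddle point lie between reactants and product? Here the two forming bonds have made 38% of their change in bond order on average, and this is an early transition state. Along the path the bonds change in one stage.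

How high is the step? What follows is electronic energy at ωB97M-V/def2-TZVP on geometries from B3LYP-D3(BJ)/def2-SVP in the gas phase, with each barrier counted from the separated molecules, wherever nothing else is named. The calculation finds a barrier of 14.8 kcal/mol at ωB97M-V/def2-TZVP//B3LYP-D3(BJ)/def2-SVP in the gas phase, in electronic energy, above the separated molecules. What does it cost to bend each partner into its shape at the saddle point? The electronic distortion energy of partner B at B3LYP-D3(BJ)/def2-SVP in the gas phase, 7.0 kcal/mol, is smaller than that of partner A, 23.2 kcal/mol. Against these costs stands an electronic interaction energy of -21.9 kcal/mol between the two distorted partners at the transition state at B3LYP-D3(BJ)/def2-SVP in the gas phase. Where does the step end? The path closes with a -29.8 kcal/mol reaction energy at ωB97M-V/def2-TZVP//B3LYP-D3(BJ)/def2-SVP in the gas phase, in electronic energy, between the separate, relaxed molecules of the two sides.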